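`CCC[C@@H:1]([CH2:2][CH:9]=[CH2:7])[CH:8]=[CH2:5]`

I start with the ring. Six atoms carry all the change: C1, C2, C9, C7, C5 and C8. At the transition state they form a ring of six atoms, and its shape is a chair.

The reactant is `CCC[C@@H:1]([CH2:2][CH:9]=[CH2:7])[CH:8]=[CH2:5]`. I read it slowly. C1 is the stereocentre. It bears a propyl chain, the methylene C2 and the vinyl carbon C8. C2 is joined to C9, and C9 is doubly bonded to the terminal C7. C8 is doubly bonded to the terminal C5. So I have two terminal alkene ends, C7 and C5, and a single bond, C2-C1, in the middle of the chain that links them.

The product is `CCC/[CH:1]=[CH:8]/[CH2:5][CH2:7][CH:9]=[CH2:2]`. I compare the two drawings bond by bond. C7-C5 forms. C2-C1 breaks. C9-C2 rises to a double bond. C1-C8 rises to a double bond. C7-C9 drops to a single bond. C8-C5 drops to a single bond. One bond forms, one breaks, and four change their order around the ring. The propyl chain stays on C1 throughout and takes no part.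

Now my questions. Where on the path does the transition state lie? How far apart are C7 and C5 there, and how long is C2-C1? How high is the barrier? Does the path run in one stage or in several?

I need conventions before any number. For the bonds, by bond order is meant the Wiberg bond order in the IAO basis. For the energies, the level is B3LYP-D3(BJ)/def2-SVP in the gas phase and the energies are given in electronic energy, unless something else is named; a barrier is counted from the minimum at the reactant end of the path.

I take the number of stages at once: the path runs in one stage. Good. That question is settled.

I begin near the reactant end and look at the two terminal carbons and at the bond in the middle. In the calculation, at 4% of the stretch of the path in which the bonds change the electronic energy at B3LYP-D3(BJ)/def2-SVP in the gas phase is 11.5 kcal/mol above the minimum at the reactant end of the path, with C7-C5 at 2.59 Å (bond order 0.06), C2-C1 at 1.61 Å (0.92).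

Next I go to the top. The same two contacts are what I watch. There, at 50% of that stretch the energy is 31.3 kcal/mol, with C7-C5 at 2.11 Å (bond order 0.45), C2-C1 at 2.09 Å (0.47).

Is that point the saddle? As computed, the transition state lies at 50% of the stretch of the path in which the bonds change. And judged by how far the bond changes have come, the transition state is central.

Where does each of the two bonds reach its midpoint of change? For the new bond, C7-C5 is half changed at 52% of the stretch of the path in which the bonds change. For the old one, C2-C1 is half changed at 48% of that stretch.

The height remains. The calculation gives a 31.3 kcal/mol barrier in electronic energy above the minimum at the reactant end of the path at B3LYP-D3(BJ)/def2-SVP in the gas phase. On the same geometries, the second level yields a 37.4 kcal/mol barrier in electronic energy above the minimum at the reactant end of the path at ωB97M-V/def2-TZVP//B3LYP-D3(BJ)/def2-SVP in the gas phase.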